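`C[C:2](c1ccccc1)=[N+:8]=[N-:4].FC(F)(F)[C:3]#[CH:5]`

Five atoms make up the ring in which the bonds change: C2, N8 and N4 from the diazo unit, C5 and C3 from the alkyne. The labels stay the same in all four members of this series, which saves me relearning them each time.

Start with the phenyl case as drawn, reacting atoms labelled: `C[C:2](c1ccccc1)=[N+:8]=[N-:4].FC(F)(F)[C:3]#[CH:5]>>C[C@@:2]1(c2ccccc2)[N:8]=[N:4][CH:5]=[C:3]1C(F)(F)F`. The diazo compound here is `CC(=[N+]=[N-])c1ccccc1`, and the alkyne, the same partner in all four members, is `C#CC(F)(F)F`. The product of this case is `C[C@@]1(c2ccccc2)N=NC=C1C(F)(F)F`.

Reading the drawing: C2 has a double bond to N8, N8 carries a formal plus charge, and the terminal N4 carries a formal minus charge. C3 bears the trifluoromethyl group and C5 bears the alkyne's hydrogen. Two bonds form, C2-C3 and N4-C5, and the five-membered ring closes with them. Nothing leaves: every atom of both molecules ends up in the product. C2-N8 drops to a single bond. C3-C5 is drawn triple in the alkyne and double in the product.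

Counting neighbours helps me keep this straight. C2 has three in the diazo compound and four in the product: N8, C3, its methyl group and the group that varies. N4 has one neighbour at the start and two at the end. C3 and C5 each have two at the start and three at the end. N8 has two throughout. Which alkyne carbon meets which end of the diazo unit is the same in every member as drawn: C2 joins C3, the carbon with the trifluoromethyl group, and N4 joins C5, the carbon with the hydrogen.

Now what differs. The methyl group on C2 is common to the three members with a carbonyl group or a chain, and the phenyl member has it too, leaving one variable position: the second group on C2. That group hangs directly on a reacting atom, the atom that takes up the new bond to C3, and it stays outside the ring on both sides of the reaction. In the phenyl member the atom attached to C2 belongs to a ring of six carbons. The methoxycarbonyl member, `COC(=O)[C:2](C)=[N+:8]=[N-:4]`, has a carbonyl carbon on C2, and that carbon carries a methoxy group. The acetyl member, `CC(=O)[C:2](C)=[N+:8]=[N-:4]`, also has a carbonyl carbon on C2, and that carbon carries a methyl group. The ethyl member, `CC[C:2](C)=[N+:8]=[N-:4]`, has a methylene carbon on C2, with a methyl group at its end. Grouped by the atom on C2 as drawn, that gives two carbonyl members, one ring member and one saturated chain. The methoxycarbonyl and acetyl members are both s-trans at the transition state.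

Open questions for these notes: how high is the barrier in each member, and which other quantity changes along with it, the reaction energy or the distances of the new bonds?

Energies come in here. Energies are given in electronic energy at ωB97M-V/def2-TZVP//B3LYP-D3(BJ)/def2-SVP in the gas phase and a barrier is counted from the separated molecules, unless something else is named. How high is each barrier? In rising order of the barrier in electronic energy above the separated molecules at ωB97M-V/def2-TZVP//B3LYP-D3(BJ)/def2-SVP in the gas phase: the ethyl member, 6.3 kcal/mol; the phenyl member, 9.8 kcal/mol; the acetyl member, 13.3 kcal/mol, and the methoxycarbonyl member, 13.5 kcal/mol, about the same. The series covers a range of 7.2 kcal/mol between the lowest and the highest value of the barrier in electronic energy above the separated molecules at ωB97M-V/def2-TZVP//B3LYP-D3(BJ)/def2-SVP in the gas phase in the series.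

One quantity at a time from here. Now the reaction energies. In rising order of the reaction energy in electronic energy between the separate, relaxed molecules of the two sides at ωB97M-V/def2-TZVP//B3LYP-D3(BJ)/def2-SVP in the gas phase: the ethyl member, -66.4 kcal/mol; the phenyl member, -57.8 kcal/mol; the methoxycarbonyl member, -54.1 kcal/mol, and the acetyl member, -53.7 kcal/mol, about the same. Does the reaction energy go along with the barrier here? Among the four members, in every pair that differs in both, the lower barrier in electronic energy above the separated molecules at ωB97M-V/def2-TZVP//B3LYP-D3(BJ)/def2-SVP in the gas phase goes with the lower reaction energy between the separate, relaxed molecules of the two sides.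

Next come the distances at the saddle point, C2-C3 and N4-C5, in each member. The optimised structures have lengths of 2.33 Å for C2-C3 and 2.24 Å for N4-C5 at the transition state of the phenyl member and lengths of 2.29 Å for C2-C3 and 2.21 Å for N4-C5 at the transition state of the methoxycarbonyl member. The other two members have lengths of 2.30 Å for C2-C3 and 2.20 Å for N4-C5 at the transition state of the acetyl member and lengths of 2.36 Å for C2-C3 and 2.29 Å for N4-C5 at the transition state of the ethyl member. Does the C2-C3 distance at the transition state go along with the barrier? Among the four members, in every pair that differs in both, the lower barrier in electronic energy above the separated molecules at ωB97M-V/def2-TZVP//B3LYP-D3(BJ)/def2-SVP in the gas phase goes with the longer C2-C3 distance at the transition state; in two further pairs the barrier differs though that distance does not. And the N4-C5 distance at the transition state? Among the four members, in every pair that differs in both, the lower barrier in electronic energy above the separated molecules at ωB97M-V/def2-TZVP//B3LYP-D3(BJ)/def2-SVP in the gas phase goes with the longer N4-C5 distance at the transition state; in one further pair the barrier differs though that distance does not.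

The bond orders are of Wiberg's kind, in the IAO basis, at B3LYP-D3(BJ)/def2-SVP. How far has each new bond come at the saddle point? C2-C3 has made 26% of its change in bond order at the transition state of the phenyl member, and N4-C5 has made 25% of its change in bond order. C2-C3 and N4-C5 are about equally far along at the transition state of the phenyl member. Turning to the methoxycarbonyl member, C2-C3 has made 28% of its change in bond order at the transition state of the methoxycarbonyl member, and N4-C5 has made 27% of its change in bond order. For the acetyl structure, C2-C3 has made 28% of its change in bond order at the transition state of the acetyl member, and N4-C5 has made 27% of its change in bond order. At the transition state of the acetyl member, C2-C3 and N4-C5 are about equally far along. The ethyl structure comes next: C2-C3 has made 24% of its change in bond order at the transition state of the ethyl member, and N4-C5 has made 22% of its change in bond order. C2-C3 and N4-C5 are about equally far along at the transition state of the ethyl member.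

Where do the four stand on the path as a whole? The transition state is early in all four members.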